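In `c1([nH]c([nH]c([c:5]1)=O)=O)N(C[CH:1]=[CH2:8])C(CN1CCN(CC1)c1cc2n(cc(C(=O)O)c(c2cc1F)=O)C1CC1)=O>>O=c1[nH]c([nH]c2[c:5]1[CH2:8][CH:1]CN2C(=O)CN1CCN(c2c(F)cc3c(c2)n(cc(C(=O)O)c3=O)C2CC2)CC1)=O`, the reacting atom C5 is a ring carbon that carries the unpaired electron in the reactant. One neighbour of C5 is a carbonyl carbon, and the other is the ring carbon that bears the amide nitrogen. That nitrogen also carries the allyl group: a methylene, then C1, which is doubly bonded to the methylene carbon C8. The third substituent on the nitrogen is the amide carbonyl, which links through a methylene to the piperazine ring and the fluorinated bicyclic acid. These distant groups carry none of the labelled atoms. The step is a closure of a six-membered ring by an aryl radical at an allyl group. One bond forms, C8-C5, and it closes the new ring through the amide nitrogen. C8-C1 becomes single, and in the product the unpaired electron sits on C1. How far apart are C8 and C5 in the transition state, and how much has the double bond stretched there? The transition state has C8-C5 at 2.44 Å in the transition structure and a C8-C1 distance of 1.34 Å at the saddle point. For comparison, the reactant has C8-C1 of length 1.32 Å in the path's first minimum. The product has C8-C1 measuring 1.49 Å at the product end of the path and a C8-C5 distance of 1.50 Å at the end of the path. How high is the barrier to this closure, and what reaction energy goes with it? For the energies, barriers start from the reactant-side minimum, as gas-phase electronic energy. Both energies and geometries come from the neural network potential OrbMol v2. The ring closure has a 1.5 kcal/mol barrier. The calculation gives the step a reaction energy of -48.3 kcal/mol, between the path's two minima. The path began from a single initial conformer. The potential imitates ωB97M-V in def2-TZVPD.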